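I start with the drawing. `COc1ccccc1[C:1]([O:7][CH2:4][CH:9]=[CH2:3])=[CH2:6]>>COc1ccccc1[C:1](=[O:7])[CH2:6][CH2:3][CH:9]=[CH2:4]`. The forecaster's first thought was that the enol ether should become a ketone. It reasoned that the new carbonyl double bond would drive the step strongly.

Before I go on with that reasoning, I read the atoms. C1 carries the aryl ring with its ortho methoxy group. C1 is double-bonded to the methylene end C6 and singly bonded to O7. O7 holds the allyl chain at C4. The chain runs on through C9 to the terminal C3. On the product side C1 is a ketone carbon, and C6 is joined to C3. C6-C3 forms. O7-C4 breaks. C1-O7 rises to a double bond, and C4-C9 rises to a double bond. C6-C1 drops to a single bond, and C9-C3 drops to a single bond. I now have the reacting atoms in order: C6, C1, O7, C4, C9, C3. They form a ring of six at the transition state. As drawn, from left to right, this step is a Claisen-type [3,3]-sigmatropic rearrangement of an allyl vinyl or allyl aryl ether, sulfide or amine. The shape to think about is the boat, with the six atoms lying roughly as in the boat form of cyclohexane.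

Back to the forecaster. It expected the aryl ring to stabilise the reactant through conjugation. It expected the same ring and the methoxy donor to stabilise the developing carbonyl at C1 in the transition state. The forecaster reasoned that these effects would roughly offset. The barrier should then sit near that of a plain allyl vinyl ether by the chair route. The forecaster reasoned that the boat would suffer eclipsing and poorer orbital alignment, so it should lie above the chair. For the lengths, the forecaster reasoned that O7-C4 would stretch less than C6-C3 in absolute terms because the oxygen bond would start shorter. It expected the boat to be slightly tighter than the chair at the forming bond. The forecaster concluded that so strong a driving force would make the transition state early, with the bonding changes only partly advanced.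

Now I turn to the calculation. Here the level is PBE0-D3(BJ)/def2-TZVP//B3LYP-D3(BJ)/def2-SVP in the gas phase, energies are told in electronic energy and a barrier is measured from the reactant at its lowest located minimum, save where something else is named.

I begin with the overall step and write down a reaction energy that comes to -21.7 kcal/mol between the reactant and the product, each at its lowest located minimum, in electronic energy at PBE0-D3(BJ)/def2-TZVP//B3LYP-D3(BJ)/def2-SVP in the gas phase.

How high is the climb? The calculation gives a 29.9 kcal/mol barrier above the reactant at its lowest located minimum, in electronic energy at PBE0-D3(BJ)/def2-TZVP//B3LYP-D3(BJ)/def2-SVP in the gas phase. The blind forecast of 32.0 kcal/mol for the barrier in electronic energy above the reactant at its lowest located minimum at PBE0-D3(BJ)/def2-TZVP//B3LYP-D3(BJ)/def2-SVP in the gas phase turned out 2.1 kcal/mol too high.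

I take the bond that forms. The path finishes with a C6-C3 distance of 1.53 Å at the product end of the path. The optimised saddle point has a C6-C3 distance of 2.40 Å at the transition state. The forecast of 2.22 Å for C6-C3 turned out 0.18 Å too short.

Over to the bond that breaks. The path opens with an O7-C4 distance of 1.41 Å at the reactant end of the path. The saddle point shows an O7-C4 distance of 1.93 Å at the transition state. The forecast of 1.92 Å for O7-C4 turned out 0.01 Å too short, which counts as a hit.

I need a scale for the bonding. The charges are IAO charges and the bond orders are of Wiberg's kind, in the IAO basis, at B3LYP-D3(BJ)/def2-SVP.

I check the two ends of the breaking bond. The oxygen end pairs a charge of -0.34 e on O7 at the reactant end of the path with a charge of -0.44 e on O7 at the transition state. The carbon end pairs a charge of -0.04 e on C4 at the reactant end of the path with a charge of -0.13 e on C4 at the transition state.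

Now the ring bonds. Of those drawn single in the reactant, the saddle point has C1-O7 with a bond order of 1.33 and C4-C9 with a bond order of 1.38. Those drawn double come as C6-C1 with a bond order of 1.48 and C9-C3 with a bond order of 1.55. The two bonds that form and break appear as C6-C3 with a bond order of 0.29 and O7-C4 with a bond order of 0.43.

How far has each of these two come? C6-C3 stands at 29% of its change in bond order. O7-C4 stands at 55% of its change in bond order. At the transition state, C6-C3 is less advanced than O7-C4. Along the path O7-C4 changes before C6-C3. I also note a synchronicity of 0.70 at the transition state. On average the two forming and breaking bonds stand at 42% of their change in bond order at the transition state. The blind forecast that the transition state would be early does not hold: the saddle point is central.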